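Start with what the drawing settles: `C[S:8][O:2][C@@H:7](c1ccccc1Cl)[C:6]#[CH:3]>>C[S@@:8]([CH:3]=[C:6]=[CH:7]c1ccccc1Cl)=[O:2]`. The sulfur S8 carries a methyl group and is bonded to O2. O2 sits on C7, which also bears one hydrogen and a phenyl ring with chlorine in the ortho position. C7 is joined to C6, and C6 shares a triple bond with the terminal carbon C3.

As drawn, from left to right, this step is a [2,3]-sigmatropic rearrangement of a propargylic sulfenate to an allenyl sulfoxide.

What must change? C3-S8 forms and C7-O2 breaks. C3-C6 drops to a double bond, C6-C7 rises to a double bond, and O2-S8 rises to a double bond. At the transition state the reacting atoms form a ring of five atoms.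

How high should the climb be? From the structures, the forecaster expected the methyl-bearing sulfur and the unsubstituted C3 to make the new bond easy to reach. The forecaster reasoned that the aryl ring would ease positive character at C7, and that the chlorine might slightly counter this. It argued that the organized cyclic array should keep the barrier down.

And the energy of the reaction? The forecaster reasoned that a weak sulfur-oxygen single bond turning into a strong sulfoxide bond would drive the step. It thought the change from alkyne to allene would cost a little, and that conjugation of the allene with the ring would give some back. It concluded that the reaction should run clearly downhill.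

Before any number, what exactly is being counted? The setting, unless another is named: electronic energy, ωB97M-V/def2-TZVP//B3LYP-D3(BJ)/def2-SVP, the gas phase, with a barrier measured from the reactant at its lowest located minimum.

The bare electronic energy of the saddle point gives a barrier of 22.1 kcal/mol at ωB97M-V/def2-TZVP//B3LYP-D3(BJ)/def2-SVP in the gas phase, in electronic energy, above the reactant at its lowest located minimum. The blind forecast of 18.0 kcal/mol for the barrier in electronic energy above the reactant at its lowest located minimum at ωB97M-V/def2-TZVP//B3LYP-D3(BJ)/def2-SVP in the gas phase was 4.1 kcal/mol too low.

Is that the whole story of the height? Zero-point energy is the vibrational energy that a molecule keeps even in its lowest state. With that term included, the climb comes to a barrier of 20.7 kcal/mol at ωB97M-V/def2-TZVP//B3LYP-D3(BJ)/def2-SVP in the gas phase, in electronic energy with zero-point energy, above the reactant at its lowest located minimum. Next in line is a barrier of 20.4 kcal/mol at ωB97M-V/def2-TZVP//B3LYP-D3(BJ)/def2-SVP in the gas phase, in enthalpy, above the reactant at its lowest located minimum. The free energy then stands at a barrier of 21.0 kcal/mol at ωB97M-V/def2-TZVP//B3LYP-D3(BJ)/def2-SVP in the gas phase, in free energy (harmonic, 1 atm), above the reactant at its lowest located minimum. Does the standard state matter? Its change leaves a barrier of 21.0 kcal/mol at ωB97M-V/def2-TZVP//B3LYP-D3(BJ)/def2-SVP in the gas phase, in free energy (harmonic, 1 M), above the reactant at its lowest located minimum. The treatment of the low modes gives a barrier of 20.9 kcal/mol at ωB97M-V/def2-TZVP//B3LYP-D3(BJ)/def2-SVP in the gas phase, in free energy (low modes after Grimme, 1 atm), above the reactant at its lowest located minimum. Its counterpart at the other standard state is a barrier of 20.9 kcal/mol at ωB97M-V/def2-TZVP//B3LYP-D3(BJ)/def2-SVP in the gas phase, in free energy (low modes after Grimme, 1 M), above the reactant at its lowest located minimum.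

From which minimum should the count begin? Counted from the end of the path itself, the saddle point lies at a barrier of 22.1 kcal/mol at ωB97M-V/def2-TZVP//B3LYP-D3(BJ)/def2-SVP in the gas phase, in electronic energy, above the minimum at the reactant end of the path.

Where does the step lead? The geometry level gives a 0.1 kcal/mol reaction energy at B3LYP-D3(BJ)/def2-SVP in the gas phase, in electronic energy, between the minima at the two ends of the path. The path ends on a -6.8 kcal/mol reaction energy at ωB97M-V/def2-TZVP//B3LYP-D3(BJ)/def2-SVP in the gas phase, in electronic energy, between the minima at the two ends of the path. The reactant and the product show a -6.5 kcal/mol reaction energy at ωB97M-V/def2-TZVP//B3LYP-D3(BJ)/def2-SVP in the gas phase, in electronic energy, between the reactant and the product, each at its lowest located minimum. The blind forecast of -17.0 kcal/mol for the reaction energy in electronic energy between the reactant and the product, each at its lowest located minimum at ωB97M-V/def2-TZVP//B3LYP-D3(BJ)/def2-SVP in the gas phase was 10.5 kcal/mol too low.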